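I start with the reactant, `[H]/N=C([N:9]=C)\[C:5](C)=[CH:4]/C`. What sits on the reacting atoms? C4 is an alkene carbon. It carries one hydrogen and one methyl group. C5 is its double-bond partner. C5 carries a methyl group too, and it is bonded to the central carbon of the chain. That central carbon holds an imine nitrogen with its hydrogen. It also holds N9. N9 in turn is double-bonded to a terminal methylene group.

Now the product, `[H]/N=C1/[N+:9](=C)[C@@H:4](C)[C-:5]1C`. I see a new link, C4-N9, which forms. C4, C5, the central carbon and N9 are joined in a chain, so a ring closes. In the drawing, C5-C4 drops to a single bond. N9 is drawn with a positive formal charge and keeps its methylene group. C5 is drawn with a negative formal charge. C4 becomes a stereocentre. At the saddle point the reacting atoms form a ring of four atoms.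

That is the step. I commit to it and move on to the energies. The saddle point and the minima on both sides were optimised at B3LYP-D3(BJ)/def2-SVP. The other levels are single points on those geometries. Before any number I fix the convention: energies are given in electronic energy at B3LYP-D3(BJ)/def2-SVP in the gas phase, unless something else is named, and a barrier is counted from the minimum at the reactant end of the path.

My questions are these. How high is the barrier at the level of the geometries? What do the other levels give for it? What is the reaction energy? How does the barrier move when the level changes?

Barriers come next. The calculation gives this: with the saddle point and the minima on both sides kept as optimised at B3LYP-D3(BJ)/def2-SVP, the barrier in electronic energy above the minimum at the reactant end of the path in the gas phase comes to 48.7 kcal/mol at B3LYP/def2-SVP, 53.1 kcal/mol at M06-2X/def2-TZVP and 49.1 kcal/mol at B3LYP-D3(BJ)/def2-SVP.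

Now the reaction energies, one functional after another. The geometries' own level gives a reaction energy of 33.7 kcal/mol in electronic energy between the minima at the two ends of the path at B3LYP-D3(BJ)/def2-SVP in the gas phase. With the dispersion term left out, the calculation gives a reaction energy of 33.2 kcal/mol in electronic energy between the minima at the two ends of the path at B3LYP/def2-SVP//B3LYP-D3(BJ)/def2-SVP in the gas phase. The other functional gives a reaction energy of 35.5 kcal/mol in electronic energy between the minima at the two ends of the path at M06-2X/def2-TZVP//B3LYP-D3(BJ)/def2-SVP in the gas phase.

Now the shifts of the barrier. As for the dispersion term, at B3LYP-D3(BJ)/def2-SVP, in electronic energy, the D3(BJ) dispersion term moves the barrier, counted from the minimum at the reactant end of the path, by 0.5 kcal/mol, which counts as about the same. As for the change of functional and basis set, going from B3LYP-D3(BJ)/def2-SVP to M06-2X/def2-TZVP//B3LYP-D3(BJ)/def2-SVP, in electronic energy in the gas phase, raises the barrier, counted from the minimum at the reactant end of the path, by 3.9 kcal/mol.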